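A: Start with the groups on the reacting atoms in `COC(=O)c1ccc([C:5]#[N+:9][CH-:1]/[CH:3]=[N:2]/C)cc1>>COC(=O)c1ccc(-[c:5]2[n:2](C)[cH:3][cH:1][n:9]2)cc1`. C5 carries the aromatic ring, and that ring has the methyl ester group para to C5. N2 carries a methyl group. C3 and C1 each carry one hydrogen.

B: And what links C5 to N2 in the open chain?

A: The chain runs C5, N9, C1, C3, N2. C5 is triple-bonded to N9, which bears the formal plus charge. C1 bears the formal minus charge. C3 is double-bonded to N2.

B: What has to happen to get the product?

A: C5-N2 forms, and the two ends of the chain are joined. No bond breaks as drawn. C1-C3 rises to a double bond and C3-N2 drops to a single bond. C5-N9 is drawn triple in the reactant and double in a drawing of the ring. The product holds a five-membered ring, with the aromatic ring as a substituent.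

A: As drawn, from left to right, this step is a ring closure of a C-imidoyl nitrile ylide to an imidazole.

B: Then some open questions. How close are the two ends at the saddle point? Has the electron distribution at the two ends moved by then? And how much does the closure cost?

A: Take the distance. The optimised structure has C5-N2 at 2.64 Å at the transition state, against C5-N2 at 1.38 Å at the product end of the path.

B: What do the bonds themselves look like at that point?

A: Here by bond order is meant the Wiberg bond order in the IAO basis, by charge the IAO charge, at B3LYP-D3(BJ)/def2-SVP. The new bond stands at a C5-N2 bond order of 0.16 at the transition state, and C5-N2 has made 8% of its change in bond order. Along the chain the same structure has a C1-C3 bond order of 1.21, a C5-N9 bond order of 2.16 and a C3-N2 bond order of 1.72.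

B: Where does that put the saddle point between reactant and product?

A: The transition state is early.

B: What about the two atoms that are joining? Does either change its charge on the way there?

A: For C5 the calculation has a charge of 0.16 e on C5 at the reactant end of the path and a charge of 0.19 e on C5 at the transition state. For N2 it has a charge of -0.33 e on N2 at the reactant end of the path and a charge of -0.33 e on N2 at the transition state.

B: Now the energies. How high is the climb?

A: For the convention, unless something else is named, barriers are counted from the reactant at its lowest located minimum and given in electronic energy, in the gas phase, at ωB97M-V/def2-TZVP//B3LYP-D3(BJ)/def2-SVP. The calculation gives a barrier that comes to 0.9 kcal/mol above the reactant at its lowest located minimum, in electronic energy at ωB97M-V/def2-TZVP//B3LYP-D3(BJ)/def2-SVP in the gas phase.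

B: And where does the step end, once the ring is closed?

A: It ends at `COC(=O)c1ccc(-c2nccn2C)cc1`, with a -67.4 kcal/mol reaction energy between the reactant and the product, each at its lowest located minimum, in electronic energy at ωB97M-V/def2-TZVP//B3LYP-D3(BJ)/def2-SVP in the gas phase.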